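Read from the structures, the case is `CC[S@@:5]([CH2:4][CH3:8])=[N:6]C(=O)c1cccc(Cl)c1>>[CH2:8]=[CH2:4].CC[S:5][NH:6]C(=O)c1cccc(Cl)c1`.

As drawn, from left to right, this step is a syn elimination of a sulfilimine over five centres, the nitrogen taking the beta hydrogen, giving an alkene and a sulfenamide.

On the left, S5 carries two ethyl groups and a doubly bonded nitrogen, N6, and it is drawn with a configuration mark only because the labels tell the two ethyl groups apart; it is not a stereocentre. The reacting atoms of one ethyl group are C4, its methylene carbon bonded to S5, and C8, its methyl carbon, which bears H8. Beside S5, N6 carries one substituent, a benzoyl group whose carbonyl carbon is bonded directly to N6 and whose ring has chlorine meta to that carbonyl. H8 passes from C8 to N6: H8-C8 breaks and H8-N6 forms. C4 leaves S5 as C4-S5 breaks. C8-C4, a single bond in the reactant, rises to a double bond in ethene, the product whose two carbons are C8 and C4, each now a methylene end. The sulfur-nitrogen bond, drawn double in the reactant, is drawn single in the sulfenamide. There S5 has two substituents, an ethyl group and N6, and N6 has three: S5, the former H8 and the carbonyl carbon of the benzoyl group. S5 carries no configuration mark on the right.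

One level serves throughout, B3LYP-D3(BJ)/def2-SVP, and the energies are electronic; the structures are the gas-phase ones throughout, and a solvent model is laid on them in single-point calculations; every barrier is taken from the reactant at its lowest located minimum. For this step the calculation gives a barrier of 25.6 kcal/mol in the gas phase and of 29.1 kcal/mol in a conductor-like polarizable continuum model of acetonitrile; the shift with the change of medium is +3.5 kcal/mol. Taking the 75 counted steps of the class together, the shifts centre on a median of +3.2 kcal/mol, with eight of ten inside +1.2 kcal/mol to +4.6 kcal/mol; this step, itself counted, lies within that span. Should a further step of the class come up, the class's rule gives that step's barrier in the conductor-like model of acetonitrile as the one in the gas phase plus 3.2 kcal/mol; the margin that goes with the estimate is 2.0 kcal/mol, the farthest that the span runs from its median; the margin is on the shift alone, not on how true the continuum model is; the margin of this class is larger than half of its median shift (2.0 kcal/mol against 3.2 kcal/mol): in eight of ten counted steps the barrier shifts the same way, by +1.2 kcal/mol at one end and +4.6 kcal/mol at the other. With this step's own numbers the rule reads 25.6 kcal/mol plus 3.2 kcal/mol, or 28.8 kcal/mol, and the calculation in the conductor-like model of acetonitrile has 29.1 kcal/mol; the two lie 0.3 kcal/mol apart, inside the margin; had nothing been added, 3.5 kcal/mol would lie between the two. With the geometries unchanged, a better level, ωB97M-V/def2-TZVP, gives this step a gas-phase barrier of 36.9 kcal/mol.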